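`CC(C)(C)[C@H:2]([O:5][CH:1]=[CH2:8])[CH:3]=[CH2:9]`

A tert-butyl group sits on C2, and C2 also carries one hydrogen, the ether oxygen O5 and the vinyl carbon C3. C3 is joined by a double bond to the methylene end C9. The other bond of O5 goes to a second vinyl group, in which C1, with its one hydrogen, is doubly bonded to the methylene end C8. The step is drawn as `CC(C)(C)[C@H:2]([O:5][CH:1]=[CH2:8])[CH:3]=[CH2:9]>>CC(C)(C)/[CH:2]=[CH:3]/[CH2:9][CH2:8][CH:1]=[O:5]`. No atom bears a formal charge, and the reactant has no ring.

Which bonds must change to reach the product `CC(C)(C)/[CH:2]=[CH:3]/[CH2:9][CH2:8][CH:1]=[O:5]`? The two methylene ends meet: C8-C9 forms. O5-C2 breaks, so the oxygen leaves the carbon with the tert-butyl group. The two carbon-carbon double bonds of the reactant are gone in the product, replaced by a carbon-oxygen double bond at C1 and a carbon-carbon double bond between C2 and C3.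

What stands at each end of the product? C1 is now an aldehyde carbon, with O5 as its carbonyl oxygen. C8 and C9 are two methylene groups linking C1 to C3. The tert-butyl group remains on C2, which is now an alkene carbon, and the new double bond is drawn trans, with the tert-butyl group and C9 on opposite sides.

How are the reacting atoms arranged at the saddle point? There they form a ring of six atoms, a chair, running O5, C1, C8, C9, C3, C2 and back to O5.

What does it cost to reach this chair from the reactant?

Energies are electronic, at B3LYP-D3(BJ)/def2-SVP; the barrier is counted from the minimum at the reactant end of the path; each number in a solvent rests on single points at the gas-phase geometries and is set against the gas phase; 0.5 kcal/mol or less counts as about the same.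

In the calculation, the step has a barrier of 24.6 kcal/mol in the gas phase.

In acetonitrile the conductor-like model lowers the barrier by 0.6 kcal/mol and SMD lowers it by 0.7 kcal/mol.

In toluene the conductor-like model lowers the barrier by 0.3 kcal/mol and SMD lowers it by 0.7 kcal/mol: the first counts as about the same as in the gas phase.

Between the two solvents in the conductor-like model the barrier differs by 0.3 kcal/mol, which counts as about the same.

The charges are IAO charges.

The labelled atoms are the vinyl carbons C1 and C8, the ether oxygen O5, the carbon C2 that bears the tert-butyl group, and the vinyl carbons C3 and C9; at them C8-C9 forms, O5-C2 breaks, C1-O5 rises to a double bond, C2-C3 rises to a double bond, C8-C1 drops to a single bond and C3-C9 drops to a single bond.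

At the transition state the labelled atoms bear about as much charge, signs aside, as at the reactant end of the path.

In every 100 steps computed alike whose labelled atoms bear about as much charge, signs aside, at the transition state, acetonitrile in the conductor-like model lowers the barrier in 51, raises it in 16 and leaves it about the same in 33: this step belongs to the 51 with the lower barrier; in SMD acetonitrile lowers this step's barrier.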